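We begin at the reactant end of the path and put the whole step on the board: `CCC(=O)[C@@H:5]1[CH2:6][C:4](c2ccccc2)=[N:7]1>>CCC(=O)/[CH:5]=[N:7]/[C:4](c1ccccc1)=[CH2:6]`. On the left we have one four-membered ring, closed by C5, C6, C4 and N7. C4 bears the phenyl group and is drawn with a double bond to N7. C5 bears one hydrogen and the propanoyl group, whose carbonyl stays outside the ring. C6 is a methylene carbon, bonded to both C4 and C5. N7 carries no hydrogen and is bonded to C4 and C5.

The step drawn here, read from left to right, is a four-electron ring opening of a 1-azetine.

Now we read across to the right. The ring is gone, and we have an open chain: C6-C5 breaks. N7-C5 rises to a double bond. C6-C4 rises to a double bond. C4-N7 drops to a single bond. So the four ring atoms now run in the sequence C5, N7, C4, C6, with the propanoyl group on C5, the phenyl group on C4, and C6 as a methylene end.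

The drawing leaves several things open for us: how high the climb is, where the saddle point lies, and how far the bond changes have come there. Two conventions go in the corner of the board. For the bonds, by bond order is meant the Wiberg bond order in the IAO basis. For the energies, what follows is electronic energy at B3LYP-D3(BJ)/def2-SVP in the gas phase wherever nothing else is named, with each barrier counted from the minimum at the reactant end of the path.

Along the way we keep our eye on C6-C5, the bond that breaks. At 4% of the stretch of the path in which the bonds change the electronic energy at B3LYP-D3(BJ)/def2-SVP in the gas phase is 16.1 kcal/mol above the minimum at the reactant end of the path, with C6-C5 at 1.78 Å (bond order 0.90).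

Where does the transition state lie? The transition state comes at 40% of the stretch of the path in which the bonds change.

How high is that saddle point? The climb comes out as a barrier of 31.4 kcal/mol in electronic energy above the minimum at the reactant end of the path at B3LYP-D3(BJ)/def2-SVP in the gas phase. Beside it we place a barrier of 35.6 kcal/mol in electronic energy above the minimum at the reactant end of the path at ωB97M-V/def2-TZVP//B3LYP-D3(BJ)/def2-SVP in the gas phase.

And how far have the bond changes come at the saddle point? Judged by how far the bond changes have come, the transition state is central.

Where does the breaking bond C6-C5 reach the midpoint of its change? C6-C5 reaches half of its change at 43% of the stretch of the path in which the bonds change. The path has a single stage.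

Then we return to C6-C5 once more. At 75% of the stretch of the path in which the bonds change the electronic energy at B3LYP-D3(BJ)/def2-SVP in the gas phase is 19.6 kcal/mol above the minimum at the reactant end of the path, with C6-C5 at 2.40 Å (bond order 0.18). At 75% of that stretch the path is not yet at its end: the energy there lies 23.8 kcal/mol above the minimum at the product end of the path. The calculation gives a reaction energy of -4.2 kcal/mol in electronic energy between the minima at the two ends of the path at B3LYP-D3(BJ)/def2-SVP in the gas phase.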